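What happens to the atoms of this step, and how high is its barrier?

Take the groups at the reacting atoms straight from the drawing, `CN[CH:9]([NH2:6])[CH2:7]C.C=[C:4]=[NH:2]>>[H]/[N:6]=[CH:9]\NC.C=[C:4]([NH2:2])[CH2:7]C`: C9 bears a hydrogen, a methylamino group, the amino nitrogen N6 and C7, a methylene carbon with a methyl group on it, while C4 is the central carbon of a three-atom chain, double-bonded to a methylene end on one side and to N2, which bears one hydrogen, on the other. A carbon-carbon bond forms, a hydrogen-nitrogen bond forms, a carbon-carbon bond breaks, a hydrogen-nitrogen bond breaks, a carbon-nitrogen single bond becomes a double bond and a carbon-nitrogen double bond becomes a single bond: this pattern the step shares with the other members of its class, steps that start from two molecules, all from a public data set, all recomputed at one level. In the steps of one class the same bonds change and the same ones share an atom; the members have at most 10 non-hydrogen atoms.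

N6 bears two hydrogens, and one of them is H6. The unit of C7 and its methyl group passes from C9 to C4: C7-C9 breaks and C7-C4 forms. H6 passes from N6 to N2: H6-N6 breaks and N2-H6 forms. C9-N6 rises to a double bond, and C4-N2 drops to a single bond. The reacting atoms form a ring of six atoms at the saddle point. Of the two products, one holds the new double bond C9-N6, with C9 bearing a hydrogen and the methylamino group and N6 bearing one hydrogen; the other holds the new bond C7-C4, with C4 bearing the ethyl group, the methylene end and an amino group at N2.

In this class two molecules meet at the saddle point; level, geometries and harmonic frequencies: B3LYP-D3(BJ)/def2-SVP, gas phase; both barriers count from the separated molecules. The zero-point energy is the vibrational energy left at absolute zero; the saddle point's share less the starting point's is added to the electronic barrier. This step's barrier is 62.0 kcal/mol in electronic energy and 61.6 kcal/mol with zero-point energy: a correction of -0.4 kcal/mol. -1.6 kcal/mol is the median correction over 91 of the class's steps, and -3.0 kcal/mol to -0.1 kcal/mol holds four in five of them; the step told here lies inside that range. With only the electronic barrier of a further step in hand: take off 1.6 kcal/mol, keep 1.5 kcal/mol as margin; at least four of five counted steps lay inside. Checked on this step itself: 60.4 kcal/mol from the rule, 61.6 kcal/mol from the calculation, a distance of 1.2 kcal/mol, inside the margin. On the same geometries the more reliable ωB97M-V/def2-TZVP gives this step an electronic barrier of 72.1 kcal/mol.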